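The forecaster had the drawn structures, the bonds that change, the level, the medium and the question. It had no computed number of any kind: no energy, no length and no bond order. The step as drawn is `O=Cc1ccc(-[c:4]2[n:2][s:6][c:9](=O)[o:8]2)s1>>O=Cc1ccc([C:4]#[N+:2][S-:6])s1.O=[C:9]=[O:8]`. As drawn, from left to right, this step is a loss of carbon dioxide from a 1,3,4-oxathiazol-2-one to a nitrile sulfide.

The reactant holds a five-membered ring of C4, N2, S6, C9 and O8. C4 carries a thiophene ring, and this thiophene ring bears a formyl group. C9 carries a carbonyl oxygen outside the ring. Two ring bonds break, C4-O8 and S6-C9, and no bond forms. The atoms C4, N2 and S6 leave as the nitrile sulfide `O=Cc1ccc([C:4]#[N+:2][S-:6])s1`, with the thiophene ring still on C4. C9 leaves with O8 and the carbonyl oxygen as `O=[C:9]=[O:8]`. In the product drawing C4-N2 is a triple bond and C9-O8 is a double bond.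

The forecaster reasoned that the two breaking bonds would be unequal. It judged S6-C9 to be a long, soft bond from sulfur to a carbonyl carbon, and it expected this bond to stretch the most. The forecaster pictured C4-O8 as a shorter carbon-oxygen bond with partial double-bond character. That bond should stretch only moderately at the transition state. The forecaster guessed a distance for each bond, with S6-C9 the greater of the two. The thienyl substituent should conjugate with the developing carbon-nitrogen triple bond. The forecaster reasoned that this conjugation would lower the barrier somewhat. The formyl group was thought to help the nitrile-like carbon marginally. The release of carbon dioxide should pay back much of the ring bond energy. The forecaster concluded that the transition state would sit roughly midway along the path, resembling neither end. It guessed a single figure for the barrier from these considerations.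

The optimised structures speak to the distances. The ring starts with C4-O8 measuring 1.37 Å at the reactant end of the path and reaches C4-O8 measuring 2.02 Å at the transition state. The forecast of 1.85 Å for C4-O8 came out 0.17 Å too short. On the sulfur side the same path runs from S6-C9 measuring 1.80 Å at the reactant end of the path to S6-C9 measuring 2.23 Å at the transition state. The forecast of 2.35 Å for S6-C9 came out 0.12 Å too long, which counts as a hit. The guess that S6-C9 would stretch the most does not hold: it remains the longer bond at the transition state, but C4-O8 has stretched more.

Energy comes next. The level is ωB97M-V/def2-TZVP//B3LYP-D3(BJ)/def2-SVP in the gas phase and the energies are given in electronic energy, unless something else is named; a barrier is counted from the reactant at its lowest located minimum. The two sides of the drawn equation stand apart by a 22.5 kcal/mol reaction energy in electronic energy between the separate, relaxed molecules of the two sides at ωB97M-V/def2-TZVP//B3LYP-D3(BJ)/def2-SVP in the gas phase. The climb itself comes out as a 43.3 kcal/mol barrier in electronic energy above the reactant at its lowest located minimum at ωB97M-V/def2-TZVP//B3LYP-D3(BJ)/def2-SVP in the gas phase. The blind forecast of 31.0 kcal/mol for the barrier in electronic energy above the reactant at its lowest located minimum at ωB97M-V/def2-TZVP//B3LYP-D3(BJ)/def2-SVP in the gas phase came out 12.3 kcal/mol too low.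

The electrons of the ring are the next question. The bond orders are of Wiberg's kind, in the IAO basis and the charges are IAO charges, at B3LYP-D3(BJ)/def2-SVP. The atoms of the sulfur-side bond start as S6 with a charge of 0.36 e at the reactant end of the path and C9 with a charge of 0.37 e, and the computed path then brings S6 with a charge of 0.12 e at the transition state and C9 with a charge of 0.52 e. The atoms of the oxygen-side bond start as C4 with a charge of 0.31 e at the reactant end of the path and O8 with a charge of -0.30 e, and then come C4 with a charge of 0.28 e at the transition state and O8 with a charge of -0.42 e.

The bonds themselves can now be read at the saddle point. The two that break appear as C4-O8 with a bond order of 0.28 and S6-C9 with a bond order of 0.50. Beside them stand C4-N2 with a bond order of 2.18 and C9-O8 with a bond order of 1.55. C4-O8 has covered 73% of the way to its product bond order. S6-C9 has covered 52% of the way to its product bond order. C4-O8 is further along than S6-C9 at the transition state. The step has a synchronicity of 0.83 at the transition state. The path runs in one stage. The two breaking bonds have made 62% of their change in bond order on average at the transition state.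

Where on the path does the saddle point stand? The blind forecast that the transition state would be central does not hold: this is a late transition state.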